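`C[N:5](C)[CH:6](C)C.N[C:8](O)=[O:9]`

The bonds to be made are N5-C8 and C6-O9, and the bond to be broken is C6-N5, in the step `C[N:5](C)[CH:6](C)C.N[C:8](O)=[O:9]>>C[N:5](C)[C@:8](N)(O)[O:9][CH:6](C)C`. What is called its class here: steps of two public data sets, computed anew, whose bonds form, break and change in order between the same elements and in the same pattern as this one's. The first molecule, `C[CH:6](C)[N:5](C)C`, is a tertiary amine. Its nitrogen N5 bears two methyl groups and the isopropyl carbon C6, and C6 in turn bears one hydrogen and two methyl groups. The second molecule, `N[C:8](=[O:9])O`, is carbamic acid. Its carbon C8 bears an amino group and a hydroxyl group and is doubly bonded to O9. Both molecules are neutral as drawn, and neither contains a ring. Four atoms carry the change: N5, C6, C8 and O9. The isopropyl group passes from N5 to O9, and N5, with its two methyl groups, passes onto C8. C8-O9 drops to a single bond. The amino group and the hydroxyl group stay on C8 as spectators, and every hydrogen stays on the atom that bears it in the drawn reactants. At the saddle point, N5, C8, O9 and C6 form a ring of four atoms. In the product, `C[CH:6](C)[O:9][C@@:8](N)(O)[N:5](C)C`, C8 carries four single bonds, to N5, to O9, to the amino nitrogen and to the hydroxyl oxygen, and it is a stereocentre drawn in one configuration. O9 now links C8 to C6. Gas phase, electronic energies, barriers from the separated molecules; the geometries come from B3LYP-D3(BJ)/def2-SVP. 77.3 kcal/mol at B3LYP/def2-SVP, 69.4 kcal/mol at B3LYP-D3(BJ)/def2-SVP: this step's barrier moves by -7.9 kcal/mol between the two. That move has a median of -5.4 kcal/mol in its class (121 steps computed alike) and runs from -7.3 kcal/mol to -4.1 kcal/mol in eight of ten: this step lies under the lower end of that span. Add the class's median to a barrier at B3LYP/def2-SVP: in eight of ten or more of these steps the sum lay within 1.9 kcal/mol of the barrier at B3LYP-D3(BJ)/def2-SVP; on a next step of the class allow for as much. For this step the sum did not come within the allowance: 71.9 kcal/mol, 2.5 kcal/mol from its barrier at B3LYP-D3(BJ)/def2-SVP; without the median added the miss is 7.9 kcal/mol; this step is itself among the 121 steps counted.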